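What is the barrier of the step `C[CH:1]=[N+:5]=[N-:9].CC[N:8]=[C:3]=[S:6]>>CC/[N:8]=[C:3]1\[N:9]=[N:5][C@@H:1](C)[S:6]1`, and which numbers can be quoted under that name?

Two bonds have to be made, C1-S6 and N9-C3, and as drawn no bond has to be broken outright. C1-N5 drops to a single bond and S6-C3 drops to a single bond. C1 carries the methyl group and one hydrogen, N5 is the central nitrogen of the diazo group and N9 its terminal nitrogen. C3 stands between S6 and N8, and N8 keeps its ethyl group. The drawn reactant has a formal positive charge on N5 and a formal negative charge on N9; the product has neither. The product `CC/N=C1\N=N[C@@H](C)S1` is a five-membered ring of one sulfur, two adjacent nitrogens and two carbons, with the ethyl-bearing nitrogen outside it.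

As drawn, from left to right, this step is a 1,3-dipolar cycloaddition of a diazo compound to an isothiocyanate. This way round at the carbon-sulfur double bond is one of several ways in which these two partners could add: at either double bond of the isothiocyanate group, and either way round at each; calculation alone does not settle which way such partners take in an experiment.

Four questions are open. How high does the saddle point between these partners lie? Does that height stay put when the energy of the same structures is taken with another method? Does it move in a continuum solvent? Where does the step end?

An answer needs a convention: energies are given in electronic energy at ωB97M-V/def2-TZVP//B3LYP-D3(BJ)/def2-SVP in the gas phase and a barrier is counted from the separated molecules, unless something else is named. The saddle point between the two partners carries a 19.9 kcal/mol barrier in electronic energy above the separated molecules at ωB97M-V/def2-TZVP//B3LYP-D3(BJ)/def2-SVP in the gas phase.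

Now the structures stay and the method changes: one set of structures, the saddle point and the minima on both sides as optimised at B3LYP-D3(BJ)/def2-SVP, gives a barrier in electronic energy above the separated molecules in the gas phase of 17.4 kcal/mol at B3LYP-D3(BJ)/def2-SVP, 22.3 kcal/mol at M06-2X/def2-TZVP, 23.3 kcal/mol at ωB97X-D/def2-TZVP and 19.9 kcal/mol at ωB97M-V/def2-TZVP. Take the first alternative beside the method of the geometries: set against B3LYP-D3(BJ)/def2-SVP, M06-2X/def2-TZVP//B3LYP-D3(BJ)/def2-SVP raises the barrier, counted from the separated molecules, by 4.9 kcal/mol; both barriers are in electronic energy in the gas phase. The second alternative goes through the same comparison: set against B3LYP-D3(BJ)/def2-SVP, ωB97X-D/def2-TZVP//B3LYP-D3(BJ)/def2-SVP raises the barrier, counted from the separated molecules, by 5.9 kcal/mol; both barriers are in electronic energy in the gas phase.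

The medium comes last, with the method of the geometries as the reference. One continuum model opens the comparison: the barrier, counted from the separated molecules, moves by 0.1 kcal/mol on the way from the gas phase into a conductor-like polarizable continuum model of acetonitrile, at B3LYP-D3(BJ)/def2-SVP, in electronic energy: the two values count as about the same. A second model of that solvent comes next: the barrier, counted from the separated molecules, moves by 0.5 kcal/mol on the way from the gas phase into the SMD (solvation model based on density) continuum model of acetonitrile, at B3LYP-D3(BJ)/def2-SVP, in electronic energy: the two values count as about the same. Then the solvent changes, in the same two models: the barrier, counted from the separated molecules, moves by 0.1 kcal/mol on the way from the gas phase into a conductor-like polarizable continuum model of toluene, at B3LYP-D3(BJ)/def2-SVP, in electronic energy: the two values count as about the same. The remaining combination completes the set: the barrier, counted from the separated molecules, moves by 0.1 kcal/mol on the way from the gas phase into the SMD (solvation model based on density) continuum model of toluene, at B3LYP-D3(BJ)/def2-SVP, in electronic energy: the two values count as about the same.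

What remains is where the step leads. The path ends with a reaction energy of -17.2 kcal/mol in electronic energy between the minima at the two ends of the path at ωB97M-V/def2-TZVP//B3LYP-D3(BJ)/def2-SVP in the gas phase. The calculation also has a reaction energy of -8.0 kcal/mol in electronic energy between the minima at the two ends of the path at B3LYP-D3(BJ)/def2-SVP in the gas phase.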